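The bonds that have to be made and broken are named by the labels in this reaction: `N#C[C@@H:3]1[C:5](=O)[CH:4]=[C:8]1c1ccccc1>>N#C/[CH:3]=[C:8](\c1ccccc1)[CH:4]=[C:5]=O`. The step drawn here, read from left to right, is an electrocyclic ring opening of a cyclobutenone to a vinylketene. C5-C3 breaks, and no pair of atoms that stood apart on the left becomes bonded on the right. The other changes are changes of drawn bond order: C8-C3 rises to a double bond, C4-C8 drops to a single bond, and C5-C4 rises to a double bond. The reactant is a four-membered ring of C3, C5, C4 and C8, with C5 as its ketone carbon. C3 is a stereocentre carrying one hydrogen and the cyano group, C4 carries one hydrogen, and C8 carries the phenyl group. The product is an open chain running C3, C8, C4, C5, and C5 is the central carbon of the ketene unit at its end. The stereocentre at C3 is gone. The new double bond has a defined geometry as drawn: the cyano group on C3 and the phenyl group on C8 stand on the same side of it, and the ketene arm stands across from the cyano group. Electronic energies in the gas phase are used throughout; the two levels differ in how the energy is computed, not in the structures: the geometries are those of B3LYP-D3(BJ)/def2-SVP; a reaction energy is the difference between the minima at the two ends of the path. For this step the calculation gives a reaction energy of -3.4 kcal/mol at B3LYP-D3(BJ)/def2-SVP and of -5.5 kcal/mol at B3LYP-D3(BJ)/def2-TZVP; that is a shift of -2.1 kcal/mol. Among the 127 steps counted for this class, the median shift is -1.7 kcal/mol and eight of ten fall between -2.2 kcal/mol and -1.0 kcal/mol; this step is among those counted and lies inside that span. Given a further step of the class, take 1.7 kcal/mol off its reaction energy at B3LYP-D3(BJ)/def2-SVP to estimate the one at B3LYP-D3(BJ)/def2-TZVP, give or take 0.7 kcal/mol, that span's farthest reach from its median; such a margin covers the move from one level to the other and says nothing of the error left at the second. On this step: -3.4 kcal/mol less 1.7 kcal/mol gives -5.1 kcal/mol, against -5.5 kcal/mol at B3LYP-D3(BJ)/def2-TZVP, a gap of 0.4 kcal/mol, inside the margin.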